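Two bonds are at stake in `C/[C:5](=[CH:7]/[C:9](c1ccccc1Cl)=[O:8])[O:4][CH:3]=O>>C[C:5](/[CH:7]=[C:9](/c1ccccc1Cl)[O:8][CH:3]=O)=[O:4]`: O8-C3 has to be made and O4-C3 has to be broken. Atom C3 carries a hydrogen and a carbonyl oxygen of its own, and this formyl carbon is the atom that changes partner. On the left it is bound to O4, the oxygen on C5, and C5 also bears the methyl group. On the right it is bound to O8, the oxygen on C9, and C9 also bears the chlorophenyl ring.

What happens to the chain of three carbons between the two oxygens? C9-C7 rises to a double bond and C7-C5 drops to a single bond. C5-O4 rises to a double bond and O8-C9 drops to a single bond. The end with the methyl group is a ketone on the right, and the end with the ring carries the formyl group on its oxygen.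

The step drawn here, read from left to right, is a 1,5-shift of an acyl group between the two oxygens of an enol ester of a 1,3-dicarbonyl compound.

On which structures do the energies rest? The saddle point and the minima on both sides were optimised at B3LYP-D3(BJ)/def2-SVP. The other two levels, M06-2X/6-311+G(d,p) and ωB97X-D/def2-TZVP, are single points on those geometries. How high is the barrier at each of the three levels? How do the two sides of the reaction stand to each other? And by how much does each single point shift the barrier away from the value at the geometry's own level?

For the energies, what follows is electronic energy at B3LYP-D3(BJ)/def2-SVP in the gas phase wherever nothing else is named, with each barrier counted from the reactant at its lowest located minimum. Passing the saddle point takes a barrier of 10.5 kcal/mol in electronic energy above the reactant at its lowest located minimum at B3LYP-D3(BJ)/def2-SVP in the gas phase. The first single point gives a barrier of 14.1 kcal/mol in electronic energy above the reactant at its lowest located minimum at M06-2X/6-311+G(d,p)//B3LYP-D3(BJ)/def2-SVP in the gas phase. The second single point gives a barrier of 12.4 kcal/mol in electronic energy above the reactant at its lowest located minimum at ωB97X-D/def2-TZVP//B3LYP-D3(BJ)/def2-SVP in the gas phase.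

Now the two sides of the reaction, set against each other. Reactant and product show a reaction energy of 0.3 kcal/mol in electronic energy between the separate, relaxed molecules of the two sides at B3LYP-D3(BJ)/def2-SVP in the gas phase. The first single point has a reaction energy of 0.5 kcal/mol in electronic energy between the separate, relaxed molecules of the two sides at M06-2X/6-311+G(d,p)//B3LYP-D3(BJ)/def2-SVP in the gas phase. The second single point has a reaction energy of 0.4 kcal/mol in electronic energy between the separate, relaxed molecules of the two sides at ωB97X-D/def2-TZVP//B3LYP-D3(BJ)/def2-SVP in the gas phase.

What remains is the distance of each single point from the geometry's own level, taken for the barrier of this one saddle point. Going from B3LYP-D3(BJ)/def2-SVP to M06-2X/6-311+G(d,p)//B3LYP-D3(BJ)/def2-SVP, in electronic energy in the gas phase, raises the barrier, counted from the reactant at its lowest located minimum, by 3.5 kcal/mol. For the second single point, going from B3LYP-D3(BJ)/def2-SVP to ωB97X-D/def2-TZVP//B3LYP-D3(BJ)/def2-SVP, in electronic energy in the gas phase, raises the barrier, counted from the reactant at its lowest located minimum, by 1.9 kcal/mol.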